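`C[C:7](C)=[C:5](N)N[CH:9]=[O:1]`

At the saddle point the reacting atoms C5, C7, O1 and C9 close a ring of four atoms, and every bond that changes in this step lies on that ring. The reactant `C[C:7](C)=[C:5](N)N[CH:9]=[O:1]` carries a double bond between C7, which bears two methyl groups, and C5, which bears an amino group and the nitrogen of a formamide unit. That nitrogen links C5 to the formyl carbon C9, whose oxygen is O1. In the step `C[C:7](C)=[C:5](N)N[CH:9]=[O:1]>>C[C:7]1(C)[O:1][CH:9]2N[C:5]21N` two bonds form. C5-C9 closes between the alkene carbon and the formyl carbon, and C7-O1 forms between the dimethyl-substituted carbon and the carbonyl oxygen. C5-C7 drops to a single bond, and C9-O1 drops to a single bond as well. The product `C[C:7]1(C)[O:1][CH:9]2N[C:5]21N` is bicyclic as drawn: a ring of three atoms made of C5, C9 and the linking nitrogen shares its C5-C9 edge with a ring of four atoms that contains the oxygen.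

The saddle point and the minima on both sides were optimised at B3LYP-D3(BJ)/def2-SVP, and the other two levels considered are single points on those structures. How high is the barrier of such a ring closure, and how does the number depend on the level at which it is quoted? What part of it belongs to the dispersion term? A convention comes before any energy: what follows is electronic energy at B3LYP-D3(BJ)/def2-SVP in the gas phase wherever nothing else is named, with each barrier counted from the minimum at the reactant end of the path.

The shifts are taken up before the barriers. For the dispersion term, at B3LYP-D3(BJ)/def2-SVP, in electronic energy, the D3(BJ) dispersion term lowers the barrier, counted from the minimum at the reactant end of the path, by 1.2 kcal/mol. For the remaining level, set against B3LYP-D3(BJ)/def2-SVP, ωB97M-V/def2-TZVP//B3LYP-D3(BJ)/def2-SVP lowers the barrier, counted from the minimum at the reactant end of the path, by 4.6 kcal/mol, both in electronic energy in the gas phase.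

As for the barriers themselves, keeping the structures of the saddle point and of the minima on both sides as B3LYP-D3(BJ)/def2-SVP gave them, the barrier in electronic energy above the minimum at the reactant end of the path in the gas phase is 91.8 kcal/mol at B3LYP-D3(BJ)/def2-SVP, 93.0 kcal/mol at B3LYP/def2-SVP and 87.2 kcal/mol at ωB97M-V/def2-TZVP.

The energy of the bicyclic product against the open reactant is a separate matter. At the geometry's own level the computed path has a reaction energy in electronic energy between the minima at the two ends of the path at B3LYP-D3(BJ)/def2-SVP in the gas phase that comes to 50.2 kcal/mol. Leaving out the dispersion term gives a reaction energy in electronic energy between the minima at the two ends of the path at B3LYP/def2-SVP//B3LYP-D3(BJ)/def2-SVP in the gas phase that comes to 50.7 kcal/mol. The third level yields a reaction energy in electronic energy between the minima at the two ends of the path at ωB97M-V/def2-TZVP//B3LYP-D3(BJ)/def2-SVP in the gas phase that comes to 41.8 kcal/mol.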